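What can be read off the drawings before anything is claimed? The 4-pyridyl member is `C[C:2](=[O:9])[C@H:4]([SiH3:7])c1ccncc1` and the cyanomethyl member is `C[C:2](=[O:9])[C@H:4]([SiH3:7])CC#N`. In each, C4 carries a silyl group and stands next to the carbonyl carbon C2, which bears O9 and a methyl group.

What happens to these atoms? The 4-pyridyl member reacts as `C[C:2](=[O:9])[C@@H:4](c1ccncc1)[SiH3:7]>>C/[C:2]([O:9][SiH3:7])=[CH:4]\c1ccncc1`, and the cyanomethyl member as `C[C:2](=[O:9])[C@@H:4](CC#N)[SiH3:7]>>C/[C:2]([O:9][SiH3:7])=[CH:4]\CC#N`. Si7-O9 forms and Si7-C4 breaks. C4-C2 rises to a double bond and C2-O9 drops to a single bond.

Where does the change sit? The varied group stands on C4, itself a reacting atom. In the 4-pyridyl member the ring is joined directly to C4. In the cyanomethyl member a saturated carbon stands between C4 and the cyano group.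

What can be said before any calculation? Only an expectation. The forecaster pictured C4 taking on carbanion-like character at the transition state. The forecaster reasoned that a group able to delocalize or withdraw that charge would lower the barrier. The pyridyl ring was expected to spread the charge as far as the ring nitrogen. The cyano group should help only inductively, from one saturated carbon away. The forecaster expected the double bond of the product to be conjugated with the ring, and it expected no such conjugation in the cyanomethyl member. The forecaster concluded that the 4-pyridyl member would have the lower barrier, and it guessed the size of the gap as well.

For all energies here, barriers are counted from the reactant at its lowest located minimum; unless something else is named they are given in electronic energy, in the gas phase, at ωB97M-V/def2-TZVP//B3LYP-D3(BJ)/def2-SVP. On the direction of the effect, the blind forecast that the 4-pyridyl member would have the lower barrier holds: the barrier in electronic energy above the reactant at its lowest located minimum at ωB97M-V/def2-TZVP//B3LYP-D3(BJ)/def2-SVP in the gas phase for the 4-pyridyl member, 23.7 kcal/mol, is lower than that for the cyanomethyl member, 26.1 kcal/mol. The blind forecast of 4.0 kcal/mol for the gap by which the 4-pyridyl member would lie below the other, both barriers taken in electronic energy above the reactant at its lowest located minimum at ωB97M-V/def2-TZVP//B3LYP-D3(BJ)/def2-SVP in the gas phase, came out 1.6 kcal/mol too large, which counts as a hit.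

How wide is the gap itself? In the calculation, the barrier in electronic energy above the reactant at its lowest located minimum at ωB97M-V/def2-TZVP//B3LYP-D3(BJ)/def2-SVP in the gas phase of the cyanomethyl member lies 2.4 kcal/mol above that of the 4-pyridyl member.

A gap in energy leaves open what the two transition states look like. The varied group sits on C4. The bonds to ask about are therefore Si7-C4, the one that breaks at that atom, and then Si7-O9. Bond orders are Wiberg bond orders in the IAO basis, at B3LYP-D3(BJ)/def2-SVP. At the transition state of the 4-pyridyl member, Si7-C4 and Si7-O9 are about equally far along.

What of the cyanomethyl member at those two bonds? The two members are about the same in the Si7-O9 distance, the Si7-C4 distance, the mean share of their change in bond order that the two forming and breaking bonds have made and the synchronicity, all at the transition state.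

Where on the path do the two saddle points stand? The transition state is central in both members.

Where does each step end, once silicon sits on O9? By the calculation, the reaction energy in electronic energy between the separate, relaxed molecules of the two sides at ωB97M-V/def2-TZVP//B3LYP-D3(BJ)/def2-SVP in the gas phase for the cyanomethyl member, -8.0 kcal/mol, is higher than that for the 4-pyridyl member, -9.7 kcal/mol.

And at the level that supplied the geometries? There, the barrier in electronic energy above the reactant at its lowest located minimum at B3LYP-D3(BJ)/def2-SVP in the gas phase for the cyanomethyl member, 29.4 kcal/mol, is higher than that for the 4-pyridyl member, 26.4 kcal/mol.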